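In the reaction `CC(C)[C:1]([CH:5]=[CH2:2])=[O:9].C1[CH:4]=[CH:6]1>>CC(C)[C:1]1=[CH:5][CH2:2][C@H:4]2C[C@H:6]2[O:9]1`, an isopropyl group and a vinyl group sit on the carbonyl carbon C1 of the ketone, and the partner is cyclopropene, whose ring double bond joins C4 and C6. As drawn, from left to right, this step is a hetero-Diels-Alder reaction of a heterodiene with an alkene. The heterodiene is the four-atom chain O9, C1, C5, C2: O9 is double-bonded to C1, C1 is singly bonded to C5, and C5 is double-bonded to the terminal methylene carbon C2. The isopropyl group stands on C1, an inner atom of this chain, and the two chain ends, O9 and C2, bear no carbon substituent. In the alkene, C4 and C6 each bear one hydrogen and the ring methylene group, which closes the three-membered ring. Two bonds form in the same step: C2-C4 and O9-C6. C4-C6 drops to a single bond, as do C2-C5 and C1-O9, and C5-C1 rises to a double bond. New in the product is a six-membered ring with O9 as its one oxygen, fused to the three-membered ring at C4 and C6; O9 now bears C1 and C6. B3LYP-D3(BJ)/def2-SVP for energies, geometries and harmonic frequencies alike, ideal gases at 298.15 K and 1 atm each; in this class two molecules meet at the saddle point, and barriers count from the separated molecules. From electronic to Gibbs free energy a barrier adds three changes: zero-point energy, thermal enthalpy, and entropy times minus the temperature. This step's barrier goes from 5.3 kcal/mol in electronic energy to 19.4 kcal/mol in free energy: by +14.1 kcal/mol. Taken alone the entropy term amounts to +13.5 kcal/mol; joining two freely moving molecules into one unit at the saddle point trades translation and rotation for vibration. Over 153 counted steps of the class: a median correction of +14.6 kcal/mol, +13.8 kcal/mol to +15.5 kcal/mol for four in five; this step's correction lies inside that range. The rule to carry over: electronic barrier plus 14.6 kcal/mol gives the barrier in free energy, within 0.9 kcal/mol for at least four in five counted steps. Tried on this step: 5.3 kcal/mol and 14.6 kcal/mol add up to 19.9 kcal/mol; the calculation gives 19.4 kcal/mol: 0.5 kcal/mol off, inside the margin.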